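Look at the reaction as drawn, `C[S@:5](=O)c1ncco1.Clc1ccc([C:3](=[O:9])[O:8][OH:7])cc1>>C[S@:5](=O)(c1ncco1)=[O:7].Clc1ccc([C:3]([OH:9])=[O:8])cc1`, and ask what sits on the reacting atoms. What does sulfur carry in the left-hand molecule? S5 bears a methyl group, a doubly bonded oxygen and a five-membered ring, attached through the ring carbon that stands between the ring's nitrogen and oxygen, and the drawing gives S5 a defined configuration. And the partner? Its benzene ring has chlorine para to C3; C3 carries that ring, a doubly bonded O9 and a single bond to O8, and O8 is bonded to O7, which bears H7.

The step drawn here, read from left to right, is an oxidation of a sulfoxide to a sulfone by a peracid. The barrier is computed for the neutral sulfoxide and the neutral peracid in the gas phase, so it gives no rate, and this step alone does not show how a sulfoxide compares with its sulfide.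

Which bonds must change? Two bonds form and two break. O7 is the oxygen that changes partner: S5-O7 forms and O7-O8 breaks. What becomes of H7? O7-H7 breaks and H7-O9 forms, which puts this hydrogen on the oxygen drawn as the carbonyl oxygen of the peracid. And what happens at C3? C3-O9 drops to a single bond, and O8-C3 rises to a double bond. In the new sulfur compound, S5 bears two doubly bonded oxygens, O7 being the new one, and in the new acid O8 is the carbonyl oxygen and O9 the hydroxyl oxygen.

The two barriers told here count from the separated molecules; in this class two molecules meet at the saddle point; all at B3LYP-D3(BJ)/def2-SVP, geometries and harmonic frequencies too, as ideal gases at 298.15 K and 1 atm each. From electronic to Gibbs free energy a barrier adds three changes: zero-point energy, thermal enthalpy, and entropy times minus the temperature. +10.4 kcal/mol: that is the correction of this step, whose barrier is 8.9 kcal/mol in electronic energy and 19.3 kcal/mol in free energy. The entropy term alone comes to +10.6 kcal/mol: at the saddle point two molecules move as one unit, and free motion has turned into vibration. Among 53 steps of this class the correction runs from +10.4 kcal/mol to +11.7 kcal/mol in four cases of five, with +11.0 kcal/mol as its median; the step told here lies at the lower end of that range. For a further step of the class: its electronic barrier plus 11.0 kcal/mol, margin 0.7 kcal/mol: enough in at least four of five counted steps. The rule's answer for this step is 19.9 kcal/mol, the calculated barrier 19.3 kcal/mol; they part by 0.6 kcal/mol: inside the margin.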